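The bonds that have to break in `CO[C@:2]12[CH:9]=[CH:1][C@H:4]([O:10][C:11]1=O)[CH:5]=[C:8]2OC>>CO[c:2]1[cH:9][cH:1][cH:4][cH:5][c:8]1OC.O=[C:11]=[O:10]` are C2-C11 and C4-O10, both present on the left and both gone on the right. As drawn, from left to right, this step is a retro-Diels-Alder loss of carbon dioxide from the bicyclic adduct of a 2-pyrone and an alkyne. The reactant is a bicyclic lactone with bridgeheads C2 and C4, joined by three bridges of two atoms each: C9 and C1, linked by a drawn double bond; C8 and C5, also linked by a drawn double bond; and the ester unit of C11 and O10. C2 carries a methoxy group, C8 carries a second methoxy group, C4 carries one hydrogen, and C11 carries the carbonyl oxygen. One product is carbon dioxide, in which C11 is bonded to its carbonyl oxygen and to O10, and O10-C11 rises to a double bond. The other product is a benzene ring made of the two bridgeheads and the four alkene carbons, with its methoxy groups on the neighbouring atoms C2 and C8. No bond on the right joins two atoms that were unconnected on the left. C2-C9, C2-C8, C1-C4 and C4-C5, each drawn single in the reactant, gain double-bond character as bonds of that ring. Only the level of the energy changes: the geometries are those of B3LYP-D3(BJ)/def2-SVP; reaction energies are differences between the separate, relaxed molecules of the two sides; electronic energies in the gas phase are used throughout. This step's reaction energy reads -55.3 kcal/mol at B3LYP/def2-SVP and -48.9 kcal/mol at B3LYP-D3(BJ)/def2-SVP; the shift is +6.4 kcal/mol. Among the 367 steps counted for this class, the median shift is +5.7 kcal/mol and eight of ten fall between +5.4 kcal/mol and +6.4 kcal/mol; this step is among those counted and lies at the upper end of that span. For a further step of this class, the class's rule gives its reaction energy at B3LYP-D3(BJ)/def2-SVP as the one at B3LYP/def2-SVP plus 5.7 kcal/mol, give or take 0.7 kcal/mol, as far as that span reaches from the median; what the margin covers is the shift's spread among the counted steps, not the error of either level. Worked on this step, -55.3 kcal/mol plus 5.7 kcal/mol makes -49.6 kcal/mol, against -48.9 kcal/mol at B3LYP-D3(BJ)/def2-SVP; the difference, 0.7 kcal/mol, is inside the margin.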